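What sits on the reacting atoms? The drawn reaction is the place to look: `C(NC(=O)c1c2ncn(c2c[c:1]([Cl:5])c1)C)C1CCN(CC(C)C)CC1.c1ccc[c:9](c1)[O-:8]>>CC(CN1CCC(CNC(c2c3c(c[c:1]([O:8][c:9]4ccccc4)c2)n(cn3)C)=O)CC1)C.[Cl-:5]`. C1 is a ring carbon that bears Cl5, and each of its two ring neighbours carries a hydrogen. That six-membered ring also carries a carboxamide group. It is fused to a five-membered ring with two nitrogens, one of them methylated. O8 is the negatively charged oxygen of the phenoxide, and it is bonded to C9. Between the two drawn sides, C1-O8 forms and C1-Cl5 breaks. As drawn, the step is an attack of an anion at a halogen-bearing aromatic carbon.

What would the structures lead one to expect? The forecaster judged the ring to be poorly activated. It reasoned that the carboxamide group could help only through its inductive pull. It thought phenoxide a delocalised, weak nucleophile. The forecaster expected the two partners to be strongly bound before the attack, and it reasoned that giving up this binding would raise the barrier. The forecaster concluded that the carbon-oxygen bond would have to be largely formed before chloride left. It expected the carbon-chlorine bond to be clearly stretched as negative charge flowed onto the chlorine.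

All of that is expectation, so what has to be known now? The first thing is the shape of the saddle point: how long are the two bonds in that one structure? For the bond that breaks, the baseline is a C1-Cl5 distance of 1.75 Å in the path's first minimum. The calculation then has C1-O8 measuring 1.65 Å and C1-Cl5 at 1.84 Å in the transition structure. Against these stands a C1-O8 distance of 1.38 Å at the path's end. On the oxygen's approach, the blind forecast of 1.80 Å for C1-O8 at the transition state came out 0.15 Å too long. The guess of 2.10 Å for C1-Cl5 lay 0.26 Å too long.

Lengths are one measure, and a sceptic wants a second. Charges and Wiberg bond orders come from GFN2-xTB. The optimised structure has a bond order of 0.63 for C1-O8 in the transition structure, beside a bond order of 0.83 for C1-Cl5. On the phenoxide's side, the calculation adds a bond order of 1.13 for C9-O8. Which partner gives electrons? The phenoxide has given up charge at the transition state, and the substrate has taken up charge at the saddle point.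

Only now does the question of height make sense, and it needs an energy scale. Gas-phase electronic energy is meant, counted from the complex of the two partners, save where noted. A neural network potential named OrbMol v2 gave energies and structures. How high is the saddle point? The step comes out with a barrier of 29.3 kcal/mol. The blind guess of 34.0 kcal/mol for the barrier was 4.7 kcal/mol too high. One question remains: what lies on the far side of the saddle point? The computed balance of the step is a -25.4 kcal/mol reaction energy, between the two end minima, the products staying together as one complex. The path began from a single initial conformer. The potential imitates ωB97M-V/def2-TZVPD. To agree with DFT on steps of this kind, the energy of the saddle point was lowered by three tenths of a kcal/mol.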